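`C[n:2]1[n:6][n:1][c:4](-c2ccccc2C=O)[n:9]1`

In the reactant as drawn, two groups sit on the reacting ring atoms: a methyl group on N2 and an aryl group on C4. The reactant, `Cn1nnc(-c2ccccc2C=O)n1`, is a tetrazole, and with labels on the reacting atoms it is `C[n:2]1[n:6][n:1][c:4](-c2ccccc2C=O)[n:9]1`. Its five-membered ring holds four nitrogens and one carbon. Read around the ring from the methyl-bearing nitrogen, the atoms run N2, N6, N1, C4, N9, and N9 is bonded back to N2. N9 therefore stands between the two substituted ring atoms, while N6 and N1 carry no substituent. The aryl group on C4 is a phenyl ring with a formyl group on the ring carbon next to the one bonded to C4.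

The whole step is `C[n:2]1[n:6][n:1][c:4](-c2ccccc2C=O)[n:9]1>>C[N-:2][N+:9]#[C:4]c1ccccc1C=O.[N:6]#[N:1]`. In this one step, C4-N1 breaks and N2-N6 breaks, which opens the ring into two fragments. N6 and N1 stay bonded to each other and leave as dinitrogen, `[N:6]#[N:1]`, in which N6-N1 is drawn as a triple bond. The other fragment, `C[N-:2][N+:9]#[C:4]c1ccccc1C=O`, is a nitrile imine built on the three-atom sequence C4, N9, N2. In it, C4-N9 is drawn as a triple bond, N9 bears a formal positive charge, and N2 bears a formal negative charge. The methyl group remains on N2, now at one end of that sequence, and the aryl group remains on C4, at the other end. No bond of the formyl group changes, and it keeps its place on the phenyl ring. The drawn equation fixes the two ends of the step and shows nothing of the path between them.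

For this reaction's class there is a card, counted over 39 reactions that we computed ourselves; as drawn, each is a loss of dinitrogen from a 2,5-disubstituted tetrazole to a nitrile imine, and each has a path that joins its two ends; all of them have an acceptor group, an alkyl group or a substituted alkyl group as their varied group; the same holds of this reaction, which is not one of them. The level is ωB97M-V/def2-TZVP//B3LYP-D3(BJ)/def2-SVP in the gas phase, the energies are electronic, and a barrier counts from the minimum at the reactant end of the path. The card's median barrier, 51.5 kcal/mol, serves as the estimate for this reaction; eight of ten of the card's barriers lie between 45.7 kcal/mol and 52.9 kcal/mol. The card's test on itself: each member is left out in turn and given the median of the others; the mean absolute error is 2.3 kcal/mol, and 79% of the estimates lie within two kcal/mol. Calculated, this reaction's barrier is 50.5 kcal/mol. This barrier lies inside the span in which eight of ten of the card's barriers lie. The estimate missed by 1.0 kcal/mol, too high; that is smaller than the card's mean error of 2.3 kcal/mol. At the saddle point, C4-N1 measures 1.78 Å to 1.83 Å in eight of ten of the card's reactions; the estimate, their median, is 1.81 Å, the calculated length 1.78 Å, 0.03 Å apart; N2-N6 measures 2.13 Å to 2.26 Å in eight of ten of the card's reactions; the estimate, their median, is 2.16 Å, the calculated length 2.14 Å, 0.02 Å apart. The saddle point is late, judged by how far the bond changes have come.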